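Look at the two molecules before anyone computes anything. One partner is `C/[N+:7]([O-:1])=[CH:2]/c1cccc(Cl)c1`. C2 carries a hydrogen and a chlorophenyl ring, and it is double-bonded to N7. N7 bears a methyl group and a positive formal charge, while O1 on N7 bears the negative one. The other partner is `COC[C:5]#[CH:8]`. C5 carries a methoxymethyl group, C8 carries a bare hydrogen, and a triple bond joins the two.

What has to happen? C2 and O1 each take one of the alkyne carbons, so two bonds form and a ring of five atoms closes, built from O1, N7, C2 and the two alkyne carbons. You can do that in two ways. If C5 goes to C2, you have the substituted carbon at carbon path, `C/[N+:7]([O-:1])=[CH:2]/c1cccc(Cl)c1.COC[C:5]#[CH:8]>>COC[C:5]1=[CH:8][O:1][N:7](C)[C@@H:2]1c1cccc(Cl)c1`, where C2-C5 and O1-C8 form. If C5 goes to O1, you have the substituted carbon at oxygen path, `C/[N+:7]([O-:1])=[CH:2]/c1cccc(Cl)c1.COC[C:5]#[CH:8]>>COC[C:5]1=[CH:8][C@H:2](c2cccc(Cl)c2)[N:7](C)[O:1]1`, where C2-C8 and O1-C5 form. On either path C2-N7 drops to a single bond and C5-C8 drops to a double bond.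

What would you guess from the drawing alone? The forecaster reasoned that the ether oxygen would act only weakly on the triple bond, since it sits one carbon away. It reasoned that pairing C2 with C5 would bring the aryl ring and the methoxymethyl group into one corner of the new ring. The forecaster judged that pairing C2 with C8 would leave only the terminal hydrogen beside the aryl ring, and that the side chain next to the ring oxygen would cost little. The forecaster mistook C2 for the nucleophilic end, which in a nitrone is the oxygen, and so thought that C2 would prefer C8 for its larger unoccupied coefficient. The forecaster expected that the path with C5 at oxygen would have the lower barrier. It also guessed a size for that gap and expected the weak ether substituent to keep it in check.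

Now the energies: what follows is electronic energy at ωB97M-V/def2-TZVP on geometries from B3LYP-D3(BJ)/def2-SVP in the gas phase, with each barrier counted from the separated molecules, wherever nothing else is named. The blind forecast that the substituted carbon at oxygen path would have the lower barrier holds: the barrier in electronic energy above the separated molecules at ωB97M-V/def2-TZVP//B3LYP-D3(BJ)/def2-SVP in the gas phase on the substituted carbon at oxygen path, 12.9 kcal/mol, is lower than that on the substituted carbon at carbon path, 14.1 kcal/mol. As for the size of the gap, the blind forecast of 2.5 kcal/mol for the gap by which the substituted carbon at oxygen path would lie below the other, both barriers taken in electronic energy above the separated molecules at ωB97M-V/def2-TZVP//B3LYP-D3(BJ)/def2-SVP in the gas phase, came out 1.3 kcal/mol too large, which counts as a hit.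

Next come the transition states, where the reacting atoms form a ring of five atoms. By bond order is meant the Wiberg bond order in the IAO basis, at B3LYP-D3(BJ)/def2-SVP. Start with the path where C2 meets C5. The saddle point shows 2.24 Å for C2-C5 and 2.01 Å for O1-C8 at the transition state of the substituted carbon at carbon path. In bond order, C2-C5 stands at 32% of its change in bond order, and O1-C8 stands at 34% of its change in bond order. O1-C8 and C2-C5 are about equally far along at the transition state of the substituted carbon at carbon path.

Now take the path where C2 meets C8. Here the saddle point shows 2.17 Å for C2-C8 and 2.09 Å for O1-C5 at the transition state of the substituted carbon at oxygen path. In bond order, C2-C8 stands at 36% of its change in bond order, and O1-C5 stands at 30% of its change in bond order.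

Where do the two saddle points sit along their paths? The transition state is early in both paths.

Set the two paths side by side: the substituted carbon at oxygen path is favoured over the substituted carbon at carbon path, of the paths computed, and the barrier in electronic energy above the separated molecules at ωB97M-V/def2-TZVP//B3LYP-D3(BJ)/def2-SVP in the gas phase of the substituted carbon at carbon path lies 1.2 kcal/mol above that of the substituted carbon at oxygen path.

And what about the two ring products? The reaction energy in electronic energy between the separate, relaxed molecules of the two sides at ωB97M-V/def2-TZVP//B3LYP-D3(BJ)/def2-SVP in the gas phase on the substituted carbon at oxygen path, -49.2 kcal/mol, and that on the substituted carbon at carbon path, -48.9 kcal/mol, are about the same.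

What do the same two barriers look like at the level of the geometries? The barrier in electronic energy above the separated molecules at B3LYP-D3(BJ)/def2-SVP in the gas phase on the substituted carbon at oxygen path, 9.0 kcal/mol, and that on the substituted carbon at carbon path, 9.8 kcal/mol, are about the same.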